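What happens to the barrier of a ring closure when one group on an aldehyde carbon is exchanged and nothing else in the reaction is touched?

The diene partner stays the same throughout: `CS(=O)(=O)/[CH:5]=[CH:9]/[CH:8]=[CH2:2]`, with the methylsulfonyl group on C5 and an open methylene end at C2. The aldehyde partner is `Clc1ccccc1[CH:6]=[O:4]` in one member and `CC(=O)OC[CH:6]=[O:4]` in the other. Drawn through to its ring, the 2-chlorophenyl member reads `CS(=O)(=O)/[CH:5]=[CH:9]/[CH:8]=[CH2:2].Clc1ccccc1[CH:6]=[O:4]>>CS(=O)(=O)[C@H:5]1[CH:9]=[CH:8][CH2:2][C@H:6](c2ccccc2Cl)[O:4]1`.

Where does the change sit? Two bonds form, C2-C6 and C5-O4. The varied group stands on C6, an atom that gains a bond, and C6 is directly joined to O4, the atom that takes up C5. The exchange therefore lies right on the reacting atoms. What it does there is open. How high is each barrier? Does the new group touch C2-C6 alone, or C5-O4 as well? And where does each reaction end?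

The barrier comes before the rest. Unless something else is named, barriers are counted from the separated molecules and given in electronic energy, in the gas phase, at ωB97M-V/def2-TZVP//B3LYP-D3(BJ)/def2-SVP. The members are compared by their exo transition states, and the endo ones are left out. In the calculation, from the 2-chlorophenyl member to the acetoxymethyl member the barrier in electronic energy above the separated molecules at ωB97M-V/def2-TZVP//B3LYP-D3(BJ)/def2-SVP in the gas phase goes down by 2.1 kcal/mol, from 25.9 kcal/mol to 23.8 kcal/mol.

Next, the transition states. The bond to ask about is C2-C6, formed on the carbon that bears the varied group, and then C5-O4, formed at its neighbour. The bond orders are of Wiberg's kind, in the IAO basis, at B3LYP-D3(BJ)/def2-SVP. Set side by side, the two members are about the same in the mean share of their change in bond order that the two forming bonds have made, the share of its change in bond order that C2-C6 has made and the share of its change in bond order that C5-O4 has made, all at the transition state.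

Where on the path does each saddle point stand? The transition state is central in both members.

How evenly do the two new bonds grow in each member? The calculation puts a synchronicity of 0.91 at the transition state of the 2-chlorophenyl member beside a synchronicity of 0.86 at the transition state of the acetoxymethyl member.

Where does each reaction end? Each closes a ring of six atoms, `CS(=O)(=O)[C@H:5]1[CH:9]=[CH:8][CH2:2][C@H:6](c2ccccc2Cl)[O:4]1` in one member and `CC(=O)OC[C@@H:6]1[CH2:2][CH:8]=[CH:9][C@@H:5](S(C)(=O)=O)[O:4]1` in the other, with the sulfonyl group on C5 and the varied group on C6. In the drawn product, C8-C9 rises to a double bond, while C2-C8, C9-C5 and C6-O4 each drop to a single bond. For the energy of the whole step, the reaction energy in electronic energy between the separate, relaxed molecules of the two sides at ωB97M-V/def2-TZVP//B3LYP-D3(BJ)/def2-SVP in the gas phase for the acetoxymethyl member, -31.9 kcal/mol, is lower than that for the 2-chlorophenyl member, -28.7 kcal/mol.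

How far does the barrier hang on the method? Going back to the method of the geometries, the barrier in electronic energy above the separated molecules at B3LYP-D3(BJ)/def2-SVP in the gas phase for the 2-chlorophenyl member, 19.2 kcal/mol, is higher than that for the acetoxymethyl member, 13.4 kcal/mol.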